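`COc1ccc([Se:5]C)cc1.[CH2:1]1[O:2][O:6]1`

Se5 carries a methyl group and an aryl ring, and that ring holds a methoxy group para to Se5. The other molecule is a three-membered ring of C1, O2 and O6, with two hydrogens on C1 and no further substituent. The step as drawn is `COc1ccc([Se:5]C)cc1.[CH2:1]1[O:2][O:6]1>>COc1ccc([Se@@:5](C)=[O:2])cc1.[CH2:1]=[O:6]`. As drawn, from left to right, this step is an oxidation of a selenide to the selenoxide by a dioxirane. Across the arrow, Se5-O2 forms, O2-O6 breaks, O2-C1 breaks, and O6-C1 rises to a double bond.

What should the attack on O2 cost? The forecaster reasoned that the dioxirane would be a very reactive oxygen donor. It argued that nothing on C1 would shield or stabilize the ring, and that the peroxide link would be weak. Selenium was thought to be soft and polarizable, with a high-lying lone pair. The methoxy group should push electron density through the ring toward Se5, and the methyl group should add some inductive donation. The forecaster concluded that all of this should ease the attack.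

What should the step release? The forecaster reasoned that the ring and its weak peroxide link would give way to a carbonyl double bond and a robust selenium-oxygen bond. It expected that selenium-oxygen bond to be weaker than its sulfur analogue. It still expected a downhill step.

How high is the saddle point? Here the level is ωB97M-V/def2-TZVP//B3LYP-D3(BJ)/def2-SVP in the gas phase, energies are told in electronic energy and a barrier is measured from the separated molecules, save where something else is named. The calculation gives a barrier that comes to 7.0 kcal/mol in electronic energy above the separated molecules at ωB97M-V/def2-TZVP//B3LYP-D3(BJ)/def2-SVP in the gas phase. The blind forecast of 9.0 kcal/mol for the barrier in electronic energy above the separated molecules at ωB97M-V/def2-TZVP//B3LYP-D3(BJ)/def2-SVP in the gas phase lies 2.0 kcal/mol over the calculated value and counts as a hit.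

Which number stands beside that one once the nuclei carry their vibrations? Next in line comes a barrier that comes to 7.4 kcal/mol in electronic energy with zero-point energy above the separated molecules at ωB97M-V/def2-TZVP//B3LYP-D3(BJ)/def2-SVP in the gas phase.

The enthalpy of activation is the heat content of the saddle point minus that of the separated molecules, with zero-point and thermal motion counted in. This step has a barrier that comes to 7.4 kcal/mol in enthalpy above the separated molecules at ωB97M-V/def2-TZVP//B3LYP-D3(BJ)/def2-SVP in the gas phase. The barrier, counted from the separated molecules, moves by 0.4 kcal/mol when enthalpy takes the place of electronic energy at B3LYP-D3(BJ)/def2-SVP in the gas phase: the two values count as about the same.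

What happens once free energy enters? The first entry is a barrier that comes to 18.6 kcal/mol in free energy (harmonic, 1 atm) above the separated molecules at ωB97M-V/def2-TZVP//B3LYP-D3(BJ)/def2-SVP in the gas phase. The barrier, counted from the separated molecules, rises by 11.6 kcal/mol when free energy (harmonic, 1 atm) takes the place of electronic energy at B3LYP-D3(BJ)/def2-SVP in the gas phase.

The low modes are the next question, and their treatment brings a barrier that comes to 19.2 kcal/mol in free energy (low modes after Grimme, 1 atm) above the separated molecules at ωB97M-V/def2-TZVP//B3LYP-D3(BJ)/def2-SVP in the gas phase.

The standard state remains. One entry for it is a barrier that comes to 16.8 kcal/mol in free energy (harmonic, 1 M) above the separated molecules at ωB97M-V/def2-TZVP//B3LYP-D3(BJ)/def2-SVP in the gas phase. Its partner is a barrier that comes to 17.3 kcal/mol in free energy (low modes after Grimme, 1 M) above the separated molecules at ωB97M-V/def2-TZVP//B3LYP-D3(BJ)/def2-SVP in the gas phase.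

Where does the step lead? The path shows a reaction energy of -38.8 kcal/mol in electronic energy between the minima at the two ends of the path at ωB97M-V/def2-TZVP//B3LYP-D3(BJ)/def2-SVP in the gas phase. The geometry method has a reaction energy of -37.8 kcal/mol in electronic energy between the minima at the two ends of the path at B3LYP-D3(BJ)/def2-SVP in the gas phase. The two sides show a reaction energy of -36.3 kcal/mol in electronic energy between the separate, relaxed molecules of the two sides at ωB97M-V/def2-TZVP//B3LYP-D3(BJ)/def2-SVP in the gas phase. The blind forecast of -50.0 kcal/mol for the reaction energy in electronic energy between the separate, relaxed molecules of the two sides at ωB97M-V/def2-TZVP//B3LYP-D3(BJ)/def2-SVP in the gas phase lies 13.7 kcal/mol under the calculated value.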